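How far does the barrier of this methoxy shift along an alkyne differ between two kinds of calculation, and what should I allow for on a next step of the same class?

Start with the drawing, `C[C:7]#[C:5][C:4](C)(N)[O:3]C>>C[C:7](=[C:5]=[C:4](C)N)[O:3]C`: C4 carries a methyl group, an amino group and a methoxy group through O3, and its fourth bond runs to C5, one end of the triple bond, while the other end, C7, carries a methyl group. The bonds that change in this step: a carbon-oxygen bond forms, a carbon-oxygen bond breaks, a carbon-carbon single bond becomes a double bond and a carbon-carbon triple bond becomes a double bond; the members of its class, steps that start from one molecule, drawn from two public data sets and recomputed here, share this pattern. Of a structure only the changing bonds, and which of them have an atom in common, decide on membership; 8 non-hydrogen atoms is the largest member's size.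

The reactant is an open-chain alkyne with a saturated carbon, C4, bonded to the triple bond. C7 and C4 are both bonded to C5, and the changes at the oxygen link these two carbons: C7-O3 forms, a new bond from the methoxy oxygen to the alkyne carbon C7, and C4-O3 breaks. C7-C5 drops to a double bond, and C4-C5 rises to a double bond. At the saddle point, O3, C4, C5 and C7 form a ring of four atoms. The product is an allene with C5 as its central carbon: one end, C7, now bears the methoxy group and a methyl group, and the other end, C4, bears an amino group and a methyl group.

Gas phase, electronic energies, barriers from the minimum at the reactant end of the path; the geometries come from B3LYP-D3(BJ)/def2-SVP. This step's barrier reads 61.4 kcal/mol at M06-2X/def2-TZVP and 55.9 kcal/mol at ωB97M-V/def2-TZVP, a move by -5.5 kcal/mol. Its class, 34 steps computed alike, has a median of -5.3 kcal/mol for that change, with eight of ten from -6.0 kcal/mol to -4.7 kcal/mol: this step lies inside that span. With the median of the class added, the barrier at M06-2X/def2-TZVP met the one at ωB97M-V/def2-TZVP within 0.7 kcal/mol in eight of ten or more of the counted steps; the same sum and allowance serve for a next step computed alike. If nothing is added, this step's barrier at M06-2X/def2-TZVP is 5.5 kcal/mol off the one at ωB97M-V/def2-TZVP; once the median is added the distance is 0.2 kcal/mol (the sum: 56.1 kcal/mol): within the allowance. This step is itself among the 34 steps counted.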